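`C=C[N:4]=[N+:3]=[N-:5].FC(F)[C:7]#[CH:9]`

When the group on N4 of an azide changes, which other quantity changes along with the barrier of its ring closure onto an alkyne?

What do the four members share? The vinyl member, drawn with its labels, shows the whole reaction: `C=C[N:4]=[N+:3]=[N-:5].FC(F)[C:7]#[CH:9]>>C=C[n:4]1[n:3][n:5][cH:9][c:7]1C(F)F`. The alkyne `[CH:9]#[C:7]C(F)F` is the same partner throughout, with a difluoromethyl group on C7 and a hydrogen on C9. On the alkyne side, C7 and C9 are joined by the triple bond, and the product takes both carbons into its ring. In each azide the chain of three nitrogens runs from N4, which bears the group, through the central N3 to the terminal N5. Two new bonds appear in the drawing, N4-C7 and N5-C9, and the drawing shows no bond that breaks outright. N4 ends up bonded to the carbon with the difluoromethyl group, and N5 to the carbon with the hydrogen. The product `C=Cn1nncc1C(F)F` carries a ring of five atoms, three nitrogens and two carbons. All four products have that ring, with the difluoromethyl group on the carbon beside the nitrogen that bears the varied group.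

What differs, and where does it sit? Only the group on N4 differs, and that group stands one bond from a reacting atom in every member. The four azides are `C=C[N:4]=[N+:3]=[N-:5]`, the vinyl member; `CS(=O)(=O)[N:4]=[N+:3]=[N-:5]`, the methylsulfonyl member; `[N-:5]=[N+:3]=[N:4]c1c(F)c(F)c(F)c(F)c1F`, the pentafluorophenyl member; and `C=CC[N:4]=[N+:3]=[N-:5]`, the allyl member. Nothing on the alkyne varies, so every difference between the members begins at the atom bonded to N4. Read by that atom, they fall into two sets. In the methylsulfonyl member it is sulfur, which also carries two oxygens and a methyl group. In the other three it is carbon. Among those three, the vinyl member has a carbon-carbon double bond that begins at the atom on N4. The pentafluorophenyl member has a ring of six carbons, five of them bearing a fluorine, and the remaining ring carbon is the one that holds the azide. The allyl member puts a methylene between N4 and its double bond.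

How high is the climb for each? Each member has one barrier, and the four can stand in one line. Unless the sentence names something else, read every energy as electronic energy at ωB97M-V/def2-TZVP on geometries from B3LYP-D3(BJ)/def2-SVP in the gas phase and every barrier as measured from the separated molecules. In rising order of the barrier in electronic energy above the separated molecules at ωB97M-V/def2-TZVP//B3LYP-D3(BJ)/def2-SVP in the gas phase: the pentafluorophenyl member, 14.8 kcal/mol; the allyl member, 16.2 kcal/mol; the methylsulfonyl member, 17.5 kcal/mol, and the vinyl member, 17.7 kcal/mol, about the same. Those values cover a range of 2.9 kcal/mol between the lowest and the highest value of the barrier in electronic energy above the separated molecules at ωB97M-V/def2-TZVP//B3LYP-D3(BJ)/def2-SVP in the gas phase in the series.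

The next question concerns the saddle point itself: how far have the reacting atoms come towards the ring? Each member has the same two bonds to make, and so the same pair of distances to compare. For what comes now, the charges are IAO charges and the bond orders are of Wiberg's kind, in the IAO basis, at B3LYP-D3(BJ)/def2-SVP. The transition state is early in all four members.

Which of the two new bonds is the shorter in each member? The distances come in pairs. N5-C9 at the transition state of the pentafluorophenyl member, 2.10 Å, is shorter than N4-C7, 2.22 Å, and N4-C7 at the transition state of the vinyl member, 2.20 Å, is longer than N5-C9, 2.13 Å. In the other two members, N4-C7 at the transition state of the methylsulfonyl member, 2.17 Å, and N5-C9, 2.15 Å, are about the same, and N4-C7 at the transition state of the allyl member, 2.17 Å, and N5-C9, 2.19 Å, are about the same.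

A distance is one measure, and the progress of a bond is another, which can be asked about separately. How do the two new bonds stand by that second measure? At the transition state of the vinyl member, N5-C9 and N4-C7 are about equally far along. At the transition state of the methylsulfonyl member, N5-C9 and N4-C7 are about equally far along, and N5-C9 and N4-C7 are about equally far along at the transition state of the allyl member.

Does the N5-C9 distance at the transition state go along with the barrier? Among the four members, in two of the four pairs that differ in both, the lower barrier in electronic energy above the separated molecules at ωB97M-V/def2-TZVP//B3LYP-D3(BJ)/def2-SVP in the gas phase goes with the shorter N5-C9 distance at the transition state, in the other two with the longer: the two do not go one way together; in one further pair the barrier differs though that distance does not. The charges on the reacting atoms are the next quantity.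

Four atoms take part in the new bonds: N4, C7, N5 and C9. Does the charge on any of them differ from member to member? Start with the pair joined by the new bond N4-C7. In rising order of the charge on N4 at the transition state: the methylsulfonyl member, -0.46 e; the allyl member, -0.19 e, and the pentafluorophenyl member, -0.18 e, and the vinyl member, -0.17 e, about the same. At the other atom of that bond, in rising order of the charge on C7 at the transition state: the allyl member, -0.06 e, and the pentafluorophenyl member, -0.05 e, and the vinyl member, -0.05 e, about the same; the methylsulfonyl member, -0.02 e.

The pair joined by N5-C9 comes member by member. The computed structures carry a charge of -0.13 e on N5 at the transition state of the vinyl member and a charge of -0.18 e on C9. Beside these stand a charge of -0.11 e on N5 at the transition state of the methylsulfonyl member and a charge of -0.18 e on C9. Next come a charge of -0.11 e on N5 at the transition state of the pentafluorophenyl member and a charge of -0.17 e on C9. Then there are a charge of -0.16 e on N5 at the transition state of the allyl member and a charge of -0.19 e on C9.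

There remains the energy between the two sides of the reaction, the ring on one side and the separate azide and alkyne on the other. In rising order of the reaction energy in electronic energy between the separate, relaxed molecules of the two sides at ωB97M-V/def2-TZVP//B3LYP-D3(BJ)/def2-SVP in the gas phase: the allyl member, -78.2 kcal/mol; the vinyl member, -74.6 kcal/mol, and the pentafluorophenyl member, -73.7 kcal/mol, about the same; the methylsulfonyl member, -67.4 kcal/mol. Does the reaction energy go along with the barrier here? Among the four members, in three of the four pairs that differ in both, the lower barrier in electronic energy above the separated molecules at ωB97M-V/def2-TZVP//B3LYP-D3(BJ)/def2-SVP in the gas phase goes with the lower reaction energy between the separate, relaxed molecules of the two sides, in the other one with the higher; in one further pair the barrier differs though the reaction energy does not.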